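For the step `C[N-:4][N+:9]#[C:7]c1ccc(F)cc1.Br[C:8]#[CH:2]>>C[n:4]1[n:9][c:7](-c2ccc(F)cc2)[c:8](Br)[cH:2]1`, which bonds have to be made and changed between the labelled atoms, and what does the calculation give for its barrier? The step drawn here, read from left to right, is a 1,3-dipolar cycloaddition of a nitrile imine to an alkyne.

Two bonds have to be made, C7-C8 and N4-C2, and no bond has to break outright. The bonds that change beyond these two are C7-N9 and C8-C2, each drawn as a triple bond in its reactant and as a ring bond in the product.

The nitrile imine `C[N-:4][N+:9]#[C:7]c1ccc(F)cc1` is a chain of three reacting atoms: N4, N9 and C7. N4 bears the formal negative charge and a methyl group. N9 bears the formal positive charge and has no substituent; a nitrogen-nitrogen single bond links it to N4, and the triple bond C7-N9 links it to C7. C7 bears a phenyl ring with a fluorine atom in the para position.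

The alkyne `[CH:2]#[C:8]Br` is bromoethyne, with two reacting atoms. C8 bears the bromine atom and C2 bears the hydrogen atom. The two ends of the chain meet the two alkyne carbons in one definite way: C7 bonds to C8, the carbon with the bromine, and N4 bonds to C2, the carbon with the hydrogen.

The product `C[n:4]1[cH:2][c:8](Br)[c:7](-c2ccc(F)cc2)[n:9]1` is a pyrazole, a five-membered ring of N4, N9, C7, C8 and C2 that carries no formal charge. In this ring N4 bears the methyl group, C7 the fluorophenyl ring, C8 the bromine atom and C2 the hydrogen atom, while N9 stays free of any substituent.

The geometries come from B3LYP-D3(BJ)/def2-SVP; the barriers, electronic energies in the gas phase, count from the separated molecules. +3.5 kcal/mol: by so much this step's barrier moves from B3LYP-D3(BJ)/def2-SVP, 4.3 kcal/mol, to ωB97M-V/def2-TZVP, 7.8 kcal/mol. In its class, 103 steps computed alike, the same change comes to +3.5 kcal/mol in the median and to between +2.6 kcal/mol and +4.8 kcal/mol in eight of ten: this step lies inside that span. What to allow for on a next step of this class computed alike: 1.3 kcal/mol around the barrier at B3LYP-D3(BJ)/def2-SVP with the class's median added, as in eight of ten or more of these steps. For this step the sum is 7.8 kcal/mol and the barrier at ωB97M-V/def2-TZVP 7.8 kcal/mol: 0.0 kcal/mol apart, within the allowance; with nothing added the two barriers lie 3.5 kcal/mol apart; this step is one of the 103 steps counted.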